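In `COC(=O)[N-:5]/[N+:1](C)=[N:9]/C.C1C[CH:3]=[CH:2]O1>>COC(=O)[N:5]1[N:1](C)[N:9](C)[C@H:2]2OCC[C@@H:3]12`, N5 bears the formal negative charge and the ester group, N1 bears the formal positive charge and a methyl group, and N9 bears a methyl group; on the alkene, C2 is bonded to the ring oxygen and C3 to a ring methylene. Two bonds form, N9-C2 and N5-C3. The product holds a five-membered ring of three nitrogens and two carbons, fused to the five-membered oxygen ring. The step drawn here, read from left to right, is a 1,3-dipolar cycloaddition of an azimine to an alkene.

The forecaster pictured a reactive dipole meeting an alkene activated by its ring oxygen. From that pairing it inferred its figure for the barrier. For the reaction energy, the forecaster thought that a high-energy dipole would give up its pi system cheaply. It expected the two nitrogen-nitrogen single bonds of the product to temper the energy released, and it expected a clearly downhill reaction even so.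

Barriers are counted from the separated molecules; unless something else is named they are given in electronic energy, in the gas phase, at ωB97M-V/def2-TZVP//B3LYP-D3(BJ)/def2-SVP. The transition state computed for this step is the endo one. For the saddle point the calculation finds a barrier in electronic energy above the separated molecules at ωB97M-V/def2-TZVP//B3LYP-D3(BJ)/def2-SVP in the gas phase that comes to 13.4 kcal/mol. As for the height of this climb, the blind forecast of 15.0 kcal/mol for the barrier in electronic energy above the separated molecules at ωB97M-V/def2-TZVP//B3LYP-D3(BJ)/def2-SVP in the gas phase came out 1.6 kcal/mol too high, which counts as a hit.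

Zero-point energy is the vibrational energy that a molecule keeps at absolute zero. Once that term is included, the saddle point stands at a barrier in electronic energy with zero-point energy above the separated molecules at ωB97M-V/def2-TZVP//B3LYP-D3(BJ)/def2-SVP in the gas phase that comes to 14.9 kcal/mol. Enthalpy comes next, with a barrier in enthalpy above the separated molecules at ωB97M-V/def2-TZVP//B3LYP-D3(BJ)/def2-SVP in the gas phase that comes to 14.1 kcal/mol. The step to free energy brings a barrier in free energy (harmonic, 1 atm) above the separated molecules at ωB97M-V/def2-TZVP//B3LYP-D3(BJ)/def2-SVP in the gas phase that comes to 28.9 kcal/mol. A change of standard state leads to a barrier in free energy (harmonic, 1 M) above the separated molecules at ωB97M-V/def2-TZVP//B3LYP-D3(BJ)/def2-SVP in the gas phase that comes to 27.0 kcal/mol.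

The choice of functional and basis set is the next question. Keeping the structures of the saddle point and of the minima on both sides as B3LYP-D3(BJ)/def2-SVP gave them, the barrier in electronic energy above the separated molecules in the gas phase is 4.0 kcal/mol at B3LYP-D3(BJ)/def2-SVP, 10.8 kcal/mol at M06-2X/6-311+G(d,p), 8.3 kcal/mol at M06-2X/6-31G(d), 10.0 kcal/mol at PBE0-D3(BJ)/def2-TZVP and 13.4 kcal/mol at ωB97M-V/def2-TZVP.

Continuum models of two solvents come last. In the first solvent, going from the gas phase to the SMD (solvation model based on density) continuum model of acetonitrile at B3LYP-D3(BJ)/def2-SVP, in electronic energy, raises the barrier, counted from the separated molecules, by 5.2 kcal/mol. In the second solvent, going from the gas phase to the SMD (solvation model based on density) continuum model of toluene at B3LYP-D3(BJ)/def2-SVP, in electronic energy, raises the barrier, counted from the separated molecules, by 2.3 kcal/mol.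

Past the saddle point the path reaches the product. The step shows a reaction energy of -39.5 kcal/mol in electronic energy between the minima at the two ends of the path at ωB97M-V/def2-TZVP//B3LYP-D3(BJ)/def2-SVP in the gas phase. The separated species show a reaction energy of -50.0 kcal/mol in electronic energy between the separate, relaxed molecules of the two sides at ωB97M-V/def2-TZVP//B3LYP-D3(BJ)/def2-SVP in the gas phase. The blind forecast of -32.0 kcal/mol for the reaction energy in electronic energy between the separate, relaxed molecules of the two sides at ωB97M-V/def2-TZVP//B3LYP-D3(BJ)/def2-SVP in the gas phase came out 18.0 kcal/mol too high.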